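`C#[C:2][C:3](N)=O.C/[CH:1]=[CH:4]/C`

The ring where the bonds change holds four reacting atoms at the saddle point, C1, C2, C3 and C4, in the reaction `C#[C:2][C:3](N)=O.C/[CH:1]=[CH:4]/C>>C#[C:2][CH:1](C)[CH:4](C)[C:3](N)=O`. The bonds that change in this step: two carbon-carbon bonds form, a carbon-carbon bond breaks and a carbon-carbon double bond becomes a single bond; the members of its class, steps that start from two molecules, drawn from a public data set and recomputed here, share this pattern. In the steps of one class the same bonds change and the same ones share an atom; the members have at most 10 non-hydrogen atoms.

Note to self, start with who is who. One molecule is propiolamide, a terminal alkyne joined directly to a primary amide. C2 is its inner alkyne carbon, triply bonded to the terminal carbon and singly bonded to C3. C3 is the carbonyl carbon, carrying the oxygen and the amino group. No hydrogen sits on C2 or C3. The other molecule is a butene, drawn trans, and its two alkene carbons are C1 and C4, each carrying one methyl group and one hydrogen.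

Now the bond changes, by label. C3-C2 breaks: this is the single bond that links the alkyne to the amide carbonyl. C1-C2 forms, joining one alkene carbon to the inner alkyne carbon. C4-C3 forms, joining the other alkene carbon to the carbonyl carbon. C1-C4 drops to a single bond. In the product, C1 bears the alkyne through C2, plus its methyl group and hydrogen, and C4 bears the amide carbonyl through C3, plus its methyl group and hydrogen.

The two barriers told here count from the separated molecules; in this class two molecules meet at the saddle point; all at B3LYP-D3(BJ)/def2-SVP, geometries and harmonic frequencies too, as ideal gases at 298.15 K and 1 atm each. A Gibbs free energy of activation adds to the electronic barrier the changes in zero-point energy, thermal enthalpy and, times minus the temperature, entropy. In free energy the barrier of this step reads 87.0 kcal/mol, in electronic energy 74.8 kcal/mol: they differ by the correction, +12.2 kcal/mol. At the saddle point the two partners travel and tumble as one body; the free motion that is lost shows in the entropy term, +12.8 kcal/mol by itself. 186 steps of the class are counted: their median correction is +13.8 kcal/mol, and four of five run from +12.2 kcal/mol to +15.2 kcal/mol; this step's correction lies at the lower end of that range. On a further step of the class add 13.8 kcal/mol to the electronic barrier and keep a margin of 1.6 kcal/mol: that held in at least four of five counted steps. 74.8 kcal/mol plus 13.8 kcal/mol makes 88.6 kcal/mol; computed: 87.0 kcal/mol; the gap, 1.6 kcal/mol, lies inside the margin.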